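`C/[CH:1]=[CH:4]/[CH:6]=[O:9].CS[C:7](C)=[CH2:5]`

We have two bonds to make, C1-C5 and O9-C7, and the step that makes them is `C/[CH:1]=[CH:4]/[CH:6]=[O:9].CS[C:7](C)=[CH2:5]>>CS[C@:7]1(C)[O:9][CH:6]=[CH:4][C@H:1](C)[CH2:5]1`. The step drawn here, read from left to right, is a hetero-Diels-Alder reaction of a heterodiene with an alkene. Let us read the structures slowly, label by label. In `C/[CH:1]=[CH:4]/[CH:6]=[O:9]`, C1 carries a methyl group and is double-bonded to C4, C4 is joined to C6, and C6 is double-bonded to O9. In `[CH2:5]=[C:7](C)SC`, C7 carries a methyl group and a methylthio group, and it is double-bonded to C5, the methylene end. So C1 meets C5 and O9 meets C7, and in `CS[C@@:7]1(C)[CH2:5][C@@H:1](C)[CH:4]=[CH:6][O:9]1` we find a ring of six atoms: C7, O9, C6, C4, C1 and C5. The chain C1, C4, C6, O9 supplies four of the ring atoms, and C5 and C7 supply the other two. The methyl group stays on C1, and C7 keeps its methyl and methylthio groups.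

The drawing breaks no bond outright. What it does show is a shift of the double bonds. C1-C4 drops to a single bond, C6-O9 drops to a single bond, C5-C7 drops to a single bond, and C4-C6 rises to a double bond. The path we walk is the exo one, with the reacting atoms in a ring of six at the transition state. Endo and exo go by the alkene's methyl group here, and not by its thioether group.

We fix our terms at the board. By bond order is meant the Wiberg bond order in the IAO basis. What follows is electronic energy at B3LYP-D3(BJ)/def2-SVP in the gas phase, with each barrier counted from the complex of the two partners, wherever nothing else is named.

Our eyes go to C1-C5 and O9-C7. 1% of the way along the stretch of the path in which the bonds change, the electronic energy at B3LYP-D3(BJ)/def2-SVP in the gas phase lies 6.8 kcal/mol above the complex of the two partners; C1-C5 measures 2.54 Å (bond order 0.09), O9-C7 measures 2.88 Å (0.02).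

Where does the transition state lie? The transition state lies at 35% of the stretch of the path in which the bonds change. By bond order we can place it as well. The two forming bonds have made 35% of their change in bond order at the transition state, on average: by that measure (under 40% early, over 60% late) it is early; where it lies on the way, in per cent of the stretch, is another measure.

How high is the climb to the transition state? The calculation has a barrier that comes to 17.8 kcal/mol in electronic energy above the complex of the two partners at B3LYP-D3(BJ)/def2-SVP in the gas phase. Beside it stands a barrier that comes to 21.4 kcal/mol in electronic energy above the complex of the two partners at ωB97M-V/def2-TZVP//B3LYP-D3(BJ)/def2-SVP in the gas phase.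

Which of the two new bonds has come further at the transition state? At the transition state, C1-C5 is further along than O9-C7. The path runs in one stage.

Now the order of events at C1-C5 and O9-C7: do the two bonds change together, or one after the other? Along the path O9-C7 lags behind C1-C5.

We come back to C1-C5 and O9-C7. 76% of the way along the stretch of the path in which the bonds change, the electronic energy at B3LYP-D3(BJ)/def2-SVP in the gas phase lies 8.3 kcal/mol above the complex of the two partners; C1-C5 measures 1.58 Å (bond order 0.92), O9-C7 measures 2.02 Å (0.49). The path goes on beyond the point at 76% of that stretch: the energy there is still 28.5 kcal/mol above the minimum at the product end of the path. The step has a -20.2 kcal/mol reaction energy in electronic energy between the minima at the two ends of the path at B3LYP-D3(BJ)/def2-SVP in the gas phase.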